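`N[CH-:3]/[NH+:1]=[CH:7]/[CH2:4][CH3:8]`

The chain on the left has an amino group on C3 at one end and a methyl group, C8, on C4 at the other: `N[CH-:3]/[NH+:1]=[CH:7]/[CH2:4][CH3:8]>>N[CH:3]([NH:1][CH:7]=[CH2:4])[CH3:8]`. A carbon-carbon bond forms, a carbon-carbon bond breaks, a carbon-carbon single bond becomes a double bond and a carbon-nitrogen double bond becomes a single bond: this pattern the step shares with the other members of its class, steps that start from one molecule, all from a public data set, all recomputed alike. Membership goes by the changing bonds and by which of them share an atom, not by what else the molecule bears; the largest member has 9 non-hydrogen atoms. C3 carries, beside the amino group, one hydrogen and a formal negative charge. Its neighbour N1 carries one hydrogen and a formal positive charge, and has a double bond to C7. The two charges sit on adjacent atoms, and the molecule as a whole is neutral. C7 bears one hydrogen and is joined to C4, a methylene carbon, which holds the methyl carbon C8. Counted along the chain, four bonds separate C3 from C8. The step takes that methyl group from one end of the chain to the other: C8-C4 breaks and C3-C8 forms as the new bond. On the carbon that gave up the methyl group, C7-C4 rises to a double bond. The product is uncharged: C3 now bears the methyl group beside the amino group, N1 and one hydrogen, and N1 bears a vinyl group, with C4 as its methylene end. Barriers from the minimum at the reactant end of the path, in electronic energy, in the gas phase, on geometries optimised at B3LYP-D3(BJ)/def2-SVP. -1.7 kcal/mol: by so much this step's barrier moves from M06-2X/def2-TZVP, 54.5 kcal/mol, to ωB97M-V/def2-TZVP, 52.8 kcal/mol. That move has a median of -1.1 kcal/mol in its class (38 steps computed alike) and runs from -2.1 kcal/mol to -0.3 kcal/mol in eight of ten: this step lies inside that span. For a next step of this class computed alike, add the class's median to its barrier at M06-2X/def2-TZVP and allow 1.0 kcal/mol either way for the barrier at ωB97M-V/def2-TZVP: of the steps counted, eight of ten or more bear that out. With nothing added this step's barriers at M06-2X/def2-TZVP and at ωB97M-V/def2-TZVP lie 1.7 kcal/mol apart; the sum with the median, 53.4 kcal/mol, is 0.6 kcal/mol off, within the allowance. This step is one of the 38 steps counted.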